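In the reaction as drawn, `C/[N:9]=[CH:3]/[CH-:4][N+:1]#[C:8]c1cccc([N+](=O)[O-])c1>>C[n:9]1[cH:3][cH:4][n:1][c:8]1-c1cccc([N+](=O)[O-])c1`, a methyl group sits on N9 and a nitrophenyl group, its nitro group meta to the ring bond, sits on C8. As drawn, from left to right, this step is a ring closure of a C-imidoyl nitrile ylide to an imidazole.

The reactant is an open chain: N9 is doubly bonded to C3, which carries one hydrogen and is joined to C4. C4 carries one hydrogen and the formal negative charge, and it is joined to N1, which carries the formal positive charge and is triply bonded to C8. N9 and C8 stand at the two ends of this chain of five atoms. C8-N9 forms, the one new bond of the step, and it closes the chain. The imidazole ring of the product has five atoms. With the bonds of the product drawn localised, C3-N9 drops to a single bond. C4-C3 rises to a double bond. C8-N1 drops from a triple to a double bond. The formal charges on C4 and N1 are absent from the product, where N9 has three bonds to carbon and C8 is bonded to N9, N1 and the nitrophenyl ring.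

The zero of every barrier is the reactant at its lowest located minimum; the level is B3LYP-D3(BJ)/def2-SVP throughout, and the kind of energy is electronic; the geometries are those optimised in the gas phase, and a solvent model enters by single-point energies on them. For this step the calculation gives a barrier of 1.9 kcal/mol in the gas phase and of 2.3 kcal/mol in a conductor-like polarizable continuum model of toluene: the change of medium shifts the barrier by +0.4 kcal/mol. Looking at all 64 counted steps of this class, the shift of the barrier has +0.5 kcal/mol as its median and +0.2 kcal/mol to +0.8 kcal/mol as the span of eight in ten; this step is one of the counted; it lies within that span. For a further step that belongs to this class, the estimate of the barrier in the conductor-like model of toluene is the value in the gas phase plus 0.5 kcal/mol; the margin that goes with the estimate is 0.3 kcal/mol, the span's greatest distance from the median; no error of a continuum model is in that margin, only the spread of the shift; more than half of the median shift is margin here (0.3 kcal/mol of 0.5 kcal/mol): the direction carries to a further step, the size much less so. Carried out on this step, the rule gives 1.9 kcal/mol plus 0.5 kcal/mol, that is 2.4 kcal/mol; the calculation in the conductor-like model of toluene gives 2.3 kcal/mol; the two lie 0.1 kcal/mol apart, inside the margin; the barrier in the gas phase, left as it is, lies 0.4 kcal/mol from the value computed in the conductor-like model of toluene.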